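In the forecaster's view the three-membered ring should be the place to begin. The step is drawn as `C[C:3]1(C)[NH:2][C@H:4]1C#N>>C[CH:3](C)[NH:2][C+:4]=C=[N-]`. The ring of the reactant holds C3, N2 and C4. C3 carries two methyl groups, N2 carries a hydrogen atom, and C4 carries H4 and the cyano group. The reactant bears no formal charge. The product is an open chain, drawn with a formal plus on C4 and a formal minus on the nitrogen atom of the former cyano group. C3 now carries the former H4, its two methyl groups and N2. Two bonds break, C3-C4 and C4-H4, and one forms, C3-H4. C3 and C4 are neighbours in the ring, so H4 moves between adjacent atoms of the drawing.

The forecaster reasoned that the step would join the opening of the ring to a shift of H4 from C4 onto C3. The forecaster argued that the two methyl groups should let C3 take on cationic character as C3-C4 stretched. Such a centre was thought to invite a hydride-like migration of H4. The forecaster expected C4 to tolerate the electron density left behind, since it bears the nitrogen and the cyano group. The forecaster judged that breaking a carbon-carbon bond and a carbon-hydrogen bond at once should be costly, and it guessed a figure for the barrier from that cost. The forecaster reasoned that the product would lie high in energy and that the driving force would appear once that product was essentially formed. The transition state should therefore resemble the product. The forecaster pictured C3-C4 as largely broken there, and it expected H4 to be well on its way toward C3. It guessed a length for each of these two bonds, and it concluded that the transition state would be late.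

The height of the climb is the natural place to open the calculation. Unless something else is named, an energy here is an electronic energy at ωB97M-V/def2-TZVP on geometries from B3LYP-D3(BJ)/def2-SVP in the gas phase, and a barrier is counted from the minimum at the reactant end of the path. Keeping the structures of the saddle point and of the minima on both sides as B3LYP-D3(BJ)/def2-SVP gave them, the barrier in electronic energy above the minimum at the reactant end of the path in the gas phase is 75.9 kcal/mol at B3LYP-D3(BJ)/def2-SVP, 77.5 kcal/mol at M06-2X/def2-TZVP and 75.2 kcal/mol at ωB97M-V/def2-TZVP. The blind forecast of 52.0 kcal/mol for the barrier in electronic energy above the minimum at the reactant end of the path at ωB97M-V/def2-TZVP//B3LYP-D3(BJ)/def2-SVP in the gas phase lies 23.2 kcal/mol under the calculated value. The two ends of the path are separated by a reaction energy of 21.1 kcal/mol in electronic energy between the minima at the two ends of the path at ωB97M-V/def2-TZVP//B3LYP-D3(BJ)/def2-SVP in the gas phase.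

Two questions remain: how long the changing bonds are at the saddle point, and how far each has moved in bond order. The ring bond comes next. For C3-C4 the calculation has a C3-C4 distance of 1.51 Å at the reactant end of the path and a C3-C4 distance of 1.90 Å at the transition state. The forecast of 2.15 Å for C3-C4 is 0.25 Å longer than the calculated value.

H4 is bound to C4 at one end of the path and to C3 at the other, so two distances describe its passage. The bond it leaves shows a C4-H4 distance of 1.10 Å at the reactant end of the path and a C4-H4 distance of 1.47 Å at the transition state. The optimised structures give the new bond a C3-H4 distance of 1.10 Å at the product end of the path and a C3-H4 distance of 1.21 Å at the transition state. The forecast of 1.35 Å for C3-H4 is 0.14 Å longer than the calculated value. C3-H4 at the transition state, 1.21 Å, is shorter than C4-H4, 1.47 Å.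

Distances alone leave the second question open, and the electron count between the atoms speaks to it. Bond orders are Wiberg bond orders in the IAO basis and charges are IAO charges, at B3LYP-D3(BJ)/def2-SVP. Around the migrating hydrogen the computed values are a bond order of 0.60 for C3-H4 at the transition state and a bond order of 0.29 for C4-H4. The remaining two are a bond order of 0.36 for C3-C4 and a bond order of 1.06 for N2-C4. The bond order of C4-H4 at the transition state, 0.29, is smaller than that of C3-C4, 0.36.

How far has each bond come along its own course? C3-H4 has covered 65% of the way to its product bond order at the transition state, while C4-H4 has covered 69% of the way to its product bond order. For the ring bond, C3-C4 has covered 62% of the way to its product bond order. Placed pairwise, the three compare directly: at the transition state, C3-H4 and C3-C4 are about equally far along, and C4-H4 and C3-H4 are about equally far along at the transition state. What shape does the path take? The path runs in one stage. One figure remains for the three bonds as a group. On average the three forming and breaking bonds stand at 65% of their change in bond order at the transition state. The blind forecast that the transition state would be late holds: the transition state is late.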